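Here is the step on the board today, and I want you to read it slowly from left to right: `CS[C:9]1=[CH:8][C@H:11]2[C:10](Cl)=[CH:4][C@@H:7]1[C:3](=O)[O:1]2>>O=[C:3]=[O:1].CS[c:9]1[cH:7][cH:4][c:10](Cl)[cH:11][cH:8]1`.

The forecaster thought at first sight that the new benzene ring and the release of a small, stable gas would make the saddle point accessible.

The step drawn here, read from left to right, is a retro-Diels-Alder loss of carbon dioxide from the bicyclic adduct of a 2-pyrone and an alkyne.

Now read the structure with me, atom by atom. What is the six-membered ring? It runs C7, C9, C8, C11, C10, C4 and back to C7. Where are its double bonds? They are drawn as C9-C8 and C4-C10. C9 carries the methylthio group and C10 carries the chlorine. Which atoms hold the bridge? C7 and C11 do, the two saturated ring carbons, which each carry one hydrogen, and the bridge between them runs through the carbonyl carbon C3 and the oxygen O1. So what must go? Two bonds break, C7-C3 and C11-O1, and C3 departs with O1 and its carbonyl oxygen as carbon dioxide. The six ring carbons remain as a benzene ring, with the methylthio group and the chlorine opposite each other.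

What would somebody with only these drawings make of the saddle point? The forecaster reasoned that O1 would leave C11 with its negative charge passing onto the carbonyl oxygen. It reasoned that the positive character left at C11 would spread into the C4-C10 double bond. It thought that the chlorine on C10 should tolerate such character through its lone pairs, which is probably mistaken, since C10 is the middle carbon of that allyl unit and resonance passes the charge to C4, not to C10. The forecaster expected C7-C3 to trail somewhat, with electron density left at C7. The forecaster expected both bonds to be clearly stretched at the saddle point but still unbroken, and it guessed C11-O1 to be the longer of the two.

And the height? The forecaster argued that the gain from the benzene ring would be only partly felt with both bonds stretched so far. It also expected a gain in translational entropy on the way to the products. From these two points it inferred a definite figure for the barrier. It also expected the saddle point to sit midway between reactant and products.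

Now open the calculation. Take the carbon-carbon bond. The calculation has C7-C3 measuring 1.55 Å at the reactant end of the path and C7-C3 measuring 1.69 Å at the transition state. The forecast of 2.10 Å for C7-C3 was 0.41 Å too long.

And the carbon-oxygen bond? Here the optimised structures give C11-O1 measuring 1.47 Å at the reactant end of the path and C11-O1 measuring 1.93 Å at the transition state. The forecast of 2.25 Å for C11-O1 was 0.32 Å too long.

You need one convention now: the charges are IAO charges and the bond orders are of Wiberg's kind, in the IAO basis, at B3LYP-D3(BJ)/def2-SVP. The saddle point carries a bond order of 0.71 for C7-C3 at the transition state and a bond order of 0.45 for C11-O1. Inside the ring, the same structure has a bond order of 1.72 for C4-C10, a bond order of 1.58 for C9-C8 and a bond order of 1.22 for C11-C8. What does that come to as progress? C7-C3 stands at 22% of its change in bond order, and C11-O1 stands at 50% of its change in bond order. The two breaking bonds have made 36% of their change in bond order on average, with a synchronicity of 0.61 at the transition state. The blind forecast that the transition state would be central does not hold: this is an early transition state.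

Does the path pause anywhere on the way? The path has a single stage.

Now the energies. Unless something else is named, an energy here is a free energy (low modes after Grimme, 1 atm) at M06-2X/def2-TZVP on geometries from B3LYP-D3(BJ)/def2-SVP in the gas phase, and a barrier is counted from the minimum at the reactant end of the path. What is the balance of the whole step? The calculation arrives at a reaction energy in free energy (low modes after Grimme, 1 atm) between the minima at the two ends of the path at M06-2X/def2-TZVP//B3LYP-D3(BJ)/def2-SVP in the gas phase that comes to -55.1 kcal/mol.

How much does a continuum medium matter for the climb? Going from the gas phase to the SMD (solvation model based on density) continuum model of toluene at B3LYP-D3(BJ)/def2-SVP, in electronic energy, moves the barrier, counted from the reactant at its lowest located minimum, by 0.3 kcal/mol, which counts as about the same. Next to it, going from the gas phase to the SMD (solvation model based on density) continuum model of acetonitrile at B3LYP-D3(BJ)/def2-SVP, in electronic energy, moves the barrier, counted from the reactant at its lowest located minimum, by 0.6 kcal/mol, which counts as about the same.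

And the height itself, across the functionals? Keeping the structures of the saddle point and of the minima on both sides as B3LYP-D3(BJ)/def2-SVP gave them, the barrier in free energy (low modes after Grimme, 1 atm) above the minimum at the reactant end of the path in the gas phase is 11.2 kcal/mol at B3LYP-D3(BJ)/def2-SVP, 9.7 kcal/mol at B3LYP-D3(BJ)/def2-TZVP, 14.8 kcal/mol at PBE0-D3(BJ)/def2-SVP, 16.4 kcal/mol at ωB97M-V/def2-TZVP and 16.9 kcal/mol at M06-2X/def2-TZVP. The blind forecast of 24.0 kcal/mol for the barrier in free energy (low modes after Grimme, 1 atm) above the minimum at the reactant end of the path at M06-2X/def2-TZVP//B3LYP-D3(BJ)/def2-SVP in the gas phase was 7.1 kcal/mol too high.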